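On seeing the structures, the forecaster thought of the acetyl carbon as highly electrophilic. The reaction as drawn is `O=C1C2[C@@H]([C@@H](C(OC)=O)CO1)[C@H]([OH:2])CC=2C.c1c[n+:1]([C:5](C)=O)cn1C.[C:6](=O)([O-:3])C>>C1OC(C2[C@H]([C@H]([O:2][C:5](=O)C)CC=2C)[C@H]1C(OC)=O)=O.[OH:3][C:6](=O)C.c1n(C)c[n:1]c1`.

The drawing shows an acyl transfer from an acyl imidazolium ion to an alcohol, with a carboxylate taking the proton. The forecaster was given the drawings, the bonds that change, the method and the questions, but no number.

In the reactants O2 of the secondary alcohol carries H2, C5 of the acetyl group is bonded to N1 of the cationic ring, and O3 is the charged oxygen of the acetate. Between the two sides of the arrow O2-C5 and H2-O3 form, while C5-N1 and O2-H2 break. The products are an acetate ester of the ring system, acetic acid and a neutral methylimidazole.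

The forecaster reasoned that the leaving group should be excellent because it should depart as a neutral heterocycle. The forecaster argued that the ion pair should lose only part of its stabilisation at the saddle point, because charge should remain delocalised over the acetate, the alcohol oxygen and the acyl unit. The barrier was expected to arise mainly from reorganising the ion pair and from bending the acetyl group out of plane. The forecaster judged the C5-N1 bond of the reactant to be long and weak. It expected clear stretching of that bond at the saddle point, because the cationic ring should be a good leaving group. The forecaster reasoned that acetate should be a very strong base in the gas phase. H2 should therefore sit between the two oxygens at the transition state, with O2-H2 stretched.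

A neural network potential named OrbMol v2 supplied geometries and energies. The potential was built to copy ωB97M-V/def2-TZVPD. The electronic energies were corrected by a small network trained on like steps at the potential's target DFT level. Energies are gas-phase electronic energy, measured from the minimum on the reactant side; at the reactant end the molecules form one complex.

The calculation shows a 14.3 kcal/mol barrier; the blind forecast of 9.0 kcal/mol for the barrier lies 5.3 kcal/mol under the calculated value. The step as drawn has a reaction energy of -14.4 kcal/mol from the first minimum to the last, where the products lie together as one complex. Only one starting arrangement and conformer of the partners was followed.

Now the geometry of the saddle point. The Wiberg bond orders were taken from GFN2-xTB. The alcohol oxygen and the acetyl carbon give O2-C5 at 1.94 Å at the transition state, beside an O2-C5 separation of 1.36 Å at the product end of the path. The proton and its new oxygen partner give H2-O3 at 1.25 Å at the transition state, beside H2-O3 at 0.98 Å at the end of the path. The bond orders of this pair are O2-C5 with a bond order of 0.31 at the saddle point and H2-O3 with a bond order of 0.39. Within the acetate, the carbon and the oxygen taking the proton have C6-O3 with a bond order of 1.27.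

For the bond to the ring, the optimised structures have C5-N1 at 1.45 Å at the path's start and C5-N1 measuring 1.52 Å in the transition state. The forecast of 1.80 Å for C5-N1 is 0.28 Å longer than the calculated value. The bond order of this bond gives C5-N1 with a bond order of 0.82.

The alcohol's bond to hydrogen comes next, with O2-H2 with a bond order of 0.43. Its length appears as O2-H2 measuring 1.00 Å at the start of the path and O2-H2 measuring 1.16 Å in the transition structure. The forecast of 1.20 Å for O2-H2 is 0.04 Å longer than the calculated value. Zero-point energy is missing from the electronic energies, while a hydrogen moves in this step. A hydrogen bond that is not drawn joins H2 to a carboxylate oxygen of the acetate (one bond from C6) at the start. At the end of this path the imidazole has left the carbon; a shallow tetrahedral adduct on the way is not ruled out at the reference level.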